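The cyanomethyl member: `CC(=O)[N-:1]/[N+:4](C)=[N:8]/C(F)(F)F.N#CC[C:6]#[CH:7]>>CC(=O)[N:1]1[N:4](C)[N:8](C(F)(F)F)[CH:7]=[C:6]1CC#N`

The chloro member: `CC(=O)[N-:1]/[N+:4](C)=[N:8]/C(F)(F)F.Cl[C:6]#[CH:7]>>CC(=O)[N:1]1[N:4](C)[N:8](C(F)(F)F)[CH:7]=[C:6]1Cl`

Read from left to right, both reactions drawn here are of one class: each is a 1,3-dipolar cycloaddition of an azimine to an alkyne.

The one change between the two structures is the group on C6: the cyanomethyl member has a cyanomethyl group there, a methylene carbon bearing a cyano group, and the chloro member has a chlorine atom. Everything else in the drawings is the same. The azimine is a chain of three nitrogens, N1, N4 and N8. N1 carries the negative charge and an acetyl group, N4 carries the positive charge and a methyl group, and N8 carries a trifluoromethyl group and is double-bonded to N4. The alkyne has its triple bond between C6 and C7, and C7 bears a hydrogen.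

In both reactions the two ends of the nitrogen chain attach to the two alkyne carbons: N8-C7 forms and N1-C6 forms. No bond breaks as drawn. N8-N4 drops to a single bond, and C7-C6 drops to a double bond. The varied group stands directly on a reacting atom: C6 gains the new bond to N1. Each product is a neutral five-membered ring of N1, N4, N8, C7 and C6. It keeps the acetyl, methyl and trifluoromethyl groups on their nitrogens, the hydrogen on C7, and the cyanomethyl group or the chlorine atom on C6.

The zero of both barriers is the separated molecules; electronic energy and the gas phase hold for every barrier here; no structure is optimised anew for either level: the geometries are those of B3LYP-D3(BJ)/def2-SVP; no lower barrier is named where the two lie within 1.0 kcal/mol.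

For the cyanomethyl member the barrier at M06-2X/def2-TZVP is 10.6 kcal/mol, for the chloro member it is 16.5 kcal/mol: the two lie 5.9 kcal/mol apart, and the cyanomethyl member has the lower barrier.

The barriers at ωB97M-V/def2-TZVP are 10.1 kcal/mol for the cyanomethyl member and 16.1 kcal/mol for the chloro member: the two lie 6.0 kcal/mol apart, and the cyanomethyl member has the lower barrier.

With the change of level the cyanomethyl member's barrier moves by -0.5 kcal/mol and the chloro member's by -0.4 kcal/mol; with its sign, as the chloro member's barrier less the cyanomethyl member's, the gap reads +5.9 kcal/mol and then +6.0 kcal/mol: a move of 0.1 kcal/mol.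

Over 570 counted pairs, made of 377 reactions of this class, a gap moves by 0.4 kcal/mol in the median where a barrier moves by 1.0 kcal/mol (sizes alone), and by 0.8 kcal/mol or less in eight pairs of ten; counted over the 402 pairs whose gap is called at M06-2X/def2-TZVP: the same order at ωB97M-V/def2-TZVP in 358, the other order in none, too close to call in 44; this pair is one of those counted.

If a further pair of this class is in question, the gap at ωB97M-V/def2-TZVP is estimated as the gap at M06-2X/def2-TZVP, plus or minus 0.8 kcal/mol in eight cases of ten; against a gap's 0.4 kcal/mol, a barrier's own median move is 1.0 kcal/mol: twice as much or more; these numbers leave aside how near either level comes to the truth.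

Here the gap moves by 0.1 kcal/mol and so lies within the 0.8 kcal/mol that eight of ten keep; the cyanomethyl member has the lower barrier at M06-2X/def2-TZVP and at ωB97M-V/def2-TZVP alike: the order holds.

How often such an estimate holds was counted on some computed cases of the class; for further cases it may hold less often.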